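`C[N-:5][N+:8](=[CH2:4])/[CH:1]=N/N`

N5-C1 has to form and C1-N8 has to break in the step `C[N-:5][N+:8](=[CH2:4])/[CH:1]=N/N>>C[N:5](/[CH:1]=N/N)[N:8]=[CH2:4]`. Steps of two public data sets, computed anew, with the same pattern of forming, breaking and order-changing bonds between the same elements make up its class.

The reactant, `[CH2:4]=[N+:8](/[CH:1]=N/N)[N-:5]C`, is an azomethine imine, and it carries two formal charges on neighbouring nitrogens. N8 is the positive one. It has three neighbours: the methylene end C4, joined by a double bond, the negative nitrogen N5, and the carbon C1. N5 holds a methyl group as well as its link to N8, and nothing else. C1 carries one hydrogen and a double bond to another nitrogen, and that nitrogen bears an amino group. This open chain of carbon, nitrogen and amino group is the substituent to watch, and it stands on N8 at the start.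

One substituent changes address between two neighbouring nitrogens. N5-C1 forms, with the negative nitrogen taking up the carbon end of the chain, and C1-N8 breaks in the same step. N5 and N8 stay bonded to each other on both sides of the arrow. The C4-N8 double bond is drawn in both structures. The methyl group, the hydrogen on C1, the double bond from C1 to its neighbouring nitrogen and the amino group all stand unchanged as drawn.

The product, `[CH2:4]=[N:8][N:5](C)/[CH:1]=N/N`, is a neutral molecule with no formal charges left. Its new bond is N5-C1, so N5 now bears the methyl group, C1 and N8, while N8 has two neighbours, N5 and C4.

The geometries come from B3LYP-D3(BJ)/def2-SVP; the barriers, electronic energies in the gas phase, count from the minimum at the reactant end of the path. +0.3 kcal/mol: by so much this step's barrier moves from M06-2X/def2-TZVP, 51.9 kcal/mol, to ωB97M-V/def2-TZVP, 52.2 kcal/mol. Of its class 59 steps are computed alike: for them that move has a median of -0.1 kcal/mol, and eight of ten lie between -1.8 kcal/mol and +0.6 kcal/mol: this step lies inside that span. The class's median move, -0.1 kcal/mol, is small: what counts on a next step of this class computed alike is the allowance: the barrier at M06-2X/def2-TZVP with the median added came within 1.7 kcal/mol of the barrier at ωB97M-V/def2-TZVP in eight of ten or more of these steps. On this step itself 51.9 kcal/mol with the median added gives 51.8 kcal/mol, 0.4 kcal/mol from the 52.2 kcal/mol at ωB97M-V/def2-TZVP: within that allowance; taken as it is, the barrier at M06-2X/def2-TZVP misses that at ωB97M-V/def2-TZVP by 0.3 kcal/mol; this step is one of the 59 steps counted.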